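The bonds we have to make and break are in this drawing, `C=C/[C:5](C(F)F)=[CH:2]\[CH:3]=[CH:9]/[CH3:1]>>C=C[C@@H:5](C(F)F)/[CH:2]=[CH:3]\[CH:9]=[CH2:1]`: H1-C5 forms and H1-C1 breaks. C1 starts as the methyl carbon at the end of the chain, and C5 stands four bonds along that chain, carrying a vinyl group and a difluoromethyl group. Let us walk along the atoms between them on the board: C1-C9 rises to a double bond, C9-C3 drops to a single bond, C3-C2 rises to a double bond, and C2-C5 drops to a single bond. As drawn, from left to right, this step is a [1,5]-sigmatropic hydrogen shift. On the product side, C5 holds four different groups: the former H1, the vinyl group, the difluoromethyl group and the new chain, which ends in a methylene at C1.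

We have three questions to write up here. How high is the saddle point for carrying H1 across? What is the energy of the product against the reactant? And how much do those numbers differ from level to level?

The saddle point and the minima on both sides are optimised at B3LYP-D3(BJ)/def2-SVP, and every other level we write down is a single point on those structures. Here energies are given in electronic energy at B3LYP-D3(BJ)/def2-SVP in the gas phase and a barrier is counted from the reactant at its lowest located minimum, unless something else is named. For the passage of H1 from C1 to C5, the calculation finds a 40.4 kcal/mol barrier at B3LYP-D3(BJ)/def2-SVP in the gas phase, in electronic energy, above the reactant at its lowest located minimum. For the step as a whole, we write down an 8.0 kcal/mol reaction energy at B3LYP-D3(BJ)/def2-SVP in the gas phase, in electronic energy, between the reactant and the product, each at its lowest located minimum.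

Now we hold the functional and change the basis set. The saddle point then comes out with a 41.8 kcal/mol barrier at B3LYP-D3(BJ)/def2-TZVP//B3LYP-D3(BJ)/def2-SVP in the gas phase, in electronic energy, above the reactant at its lowest located minimum. Across the whole step we have a 7.1 kcal/mol reaction energy at B3LYP-D3(BJ)/def2-TZVP//B3LYP-D3(BJ)/def2-SVP in the gas phase, in electronic energy, between the reactant and the product, each at its lowest located minimum. Going from B3LYP-D3(BJ)/def2-SVP to B3LYP-D3(BJ)/def2-TZVP//B3LYP-D3(BJ)/def2-SVP, in electronic energy in the gas phase, raises the barrier, counted from the reactant at its lowest located minimum, by 1.4 kcal/mol.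

Next we hold that basis set and change the functional. Single points on the same structures yield a 42.0 kcal/mol barrier at ωB97M-V/def2-TZVP//B3LYP-D3(BJ)/def2-SVP in the gas phase, in electronic energy, above the reactant at its lowest located minimum. Beside it on the board goes a 4.6 kcal/mol reaction energy at ωB97M-V/def2-TZVP//B3LYP-D3(BJ)/def2-SVP in the gas phase, in electronic energy, between the reactant and the product, each at its lowest located minimum. Going from B3LYP-D3(BJ)/def2-SVP to ωB97M-V/def2-TZVP//B3LYP-D3(BJ)/def2-SVP, in electronic energy in the gas phase, raises the barrier, counted from the reactant at its lowest located minimum, by 1.6 kcal/mol.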